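I start with what the forecaster had: the structures, the bonds that change, the level and the medium. It had no number from the calculation. So I begin from the same drawing.

`c1c(C[N:8](C)CCNC(=O)c2c(ccc(c2)S(=O)(C)=O)OC)cccc1.[CH3:4][Cl:5]>>C(CNC(=O)c1c(ccc(c1)S(=O)(=O)C)OC)[N+:8](Cc1ccccc1)(C)[CH3:4].[Cl-:5]`

As drawn, the step is a substitution of halide by a tertiary amine.

I read two changes off this drawing. N8-C4 forms. C4-Cl5 breaks. The substrate also carries an amide, a sulfone and a benzyl group, and the chloromethane brings a bare methyl carbon.

Now the forecaster's reasoning, step by step. It reasoned that two neutral partners would become a separated ion pair. It argued that nothing around them would stabilise the developing charges, so the barrier should be raised by that. The forecaster judged N8 a reasonably strong nucleophile. It thought the methyl carbon C4 would add little cost to the attack. For a plain amine of this kind it reasoned from the bare case first. Then it turned to this substrate. The forecaster reasoned that the flexible linker would let the amide hydrogen lean toward the departing chloride. It expected that contact, with the field of the amide and sulfone groups, to lower the barrier. It thought contacts between chloromethane and the substrate in the reactants would give part of that gain back. The forecaster pictured a transition state late in character, with N8-C4 nearer its product length. It concluded with one value for the barrier and one length for each of the two changing bonds.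

I turn to the calculation. The neural network potential OrbMol v2 gave energies and structures. The zero is the complex of both partners, in gas-phase electronic energy, unless noted.

How high is this step? The calculation finds a 26.0 kcal/mol barrier. The blind forecast of 23.0 kcal/mol for the barrier lies 3.0 kcal/mol under the calculated value. One starting conformer underlies the barrier.

Next I want the bonds themselves. The charges and the Wiberg bond orders are those of GFN2-xTB. The computed structure has N8-C4 with a bond order of 0.41 in the transition state, beside C4-Cl5 with a bond order of 0.50.

Now the distances, one bond at a time. For the bond to nitrogen I want two pictures. One is an N8-C4 distance of 1.49 Å at the product end. The other is an N8-C4 distance of 1.97 Å in the transition structure. The forecast of 2.00 Å for N8-C4 is 0.03 Å longer than the calculated value.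

The bond to chlorine gets the same treatment. I begin with C4-Cl5 measuring 1.79 Å at the start of the path. Then comes a C4-Cl5 distance of 2.32 Å at the transition state. The forecast of 2.35 Å for C4-Cl5 is 0.03 Å longer than the calculated value. The potential was built to copy ωB97M-V in def2-TZVPD.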